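The ring of atoms in which the bonds change holds six atoms, and the fluoro member shows it as drawn: `FC(F)(F)/[CH:9]=[CH:2]/[CH:1]=[CH2:6].FC[CH:7]=[O:4]>>FC[C@@H:7]1[CH2:6][CH:1]=[CH:2][C@H:9](C(F)(F)F)[O:4]1`. The diene `[CH2:6]=[CH:1]/[CH:2]=[CH:9]/C(F)(F)F` supplies four of them, C6, C1, C2 and C9, as a chain. The aldehyde `[O:4]=[CH:7]CF` supplies the other two, C7 and O4. Which bonds close this ring? Two bonds form, C6-C7 and C9-O4: the terminal carbon C6 of the diene reaches the carbonyl carbon C7, and C9, the carbon that bears the trifluoromethyl group, reaches the carbonyl oxygen O4. The drawn bonds inside the ring shift with them. C6-C1 drops to a single bond, C2-C9 drops to a single bond, and C7-O4 drops to a single bond, while C1-C2 rises to a double bond. What comes out is `FC[C@@H:7]1[CH2:6][CH:1]=[CH:2][C@H:9](C(F)(F)F)[O:4]1`, a six-membered ring with O4 as its one oxygen and its carbon-carbon double bond between C1 and C2.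

What differs from member to member? The diene stays as it is in all four, with its trifluoromethyl group on C9. The change sits in the aldehyde, on the carbon joined to C7, one bond outside the ring of reacting atoms. In the fluoro member that carbon bears a fluorine atom directly. In the other three it bears a phenyl ring: `[O:4]=[CH:7]Cc1cccc(F)c1` for the 3-fluorophenyl member, `[O:4]=[CH:7]Cc1ccc(Br)cc1` for the 4-bromophenyl member and `[O:4]=[CH:7]Cc1c(F)c(F)c(F)c(F)c1F` for the pentafluorophenyl member. As drawn, the series falls into two groups: one member with a halogen on that carbon, three with a phenyl ring there. Among those three, two rings carry one halogen atom each, fluorine in one and bromine in the other, and the third carries fluorine on all five free ring positions. The atoms that change are bonded to neither C7 nor O4.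

Does the change from a fluorine atom to a phenyl ring on that carbon move the barrier, and does anything else move with it? The barrier comes first. Unless something else is named, an energy here is an electronic energy at ωB97M-V/def2-TZVP on geometries from B3LYP-D3(BJ)/def2-SVP in the gas phase and a barrier is counted from the separated molecules. In the first pair a fluorine atom on that carbon stands against a phenyl ring, and the barrier in electronic energy above the separated molecules at ωB97M-V/def2-TZVP//B3LYP-D3(BJ)/def2-SVP in the gas phase for the 3-fluorophenyl member, 25.2 kcal/mol, is higher than that for the fluoro member, 24.1 kcal/mol. In the second pair two phenyl rings stand against each other, and the barrier in electronic energy above the separated molecules at ωB97M-V/def2-TZVP//B3LYP-D3(BJ)/def2-SVP in the gas phase for the 4-bromophenyl member, 24.6 kcal/mol, and that for the pentafluorophenyl member, 25.2 kcal/mol, are about the same. Over all four the calculation leaves a range of 1.1 kcal/mol between the lowest and the highest value of the barrier in electronic energy above the separated molecules at ωB97M-V/def2-TZVP//B3LYP-D3(BJ)/def2-SVP in the gas phase in the series.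

Which other quantity changes from one aldehyde to the next? The first to ask about is the energy of the whole change, from the two separate molecules to the ring product. The calculation finds a reaction energy for the fluoro member of -28.2 kcal/mol in electronic energy between the separate, relaxed molecules of the two sides at ωB97M-V/def2-TZVP//B3LYP-D3(BJ)/def2-SVP in the gas phase. Next comes a reaction energy for the 3-fluorophenyl member of -28.9 kcal/mol in electronic energy between the separate, relaxed molecules of the two sides at ωB97M-V/def2-TZVP//B3LYP-D3(BJ)/def2-SVP in the gas phase. Beside that stands a reaction energy for the 4-bromophenyl member of -27.0 kcal/mol in electronic energy between the separate, relaxed molecules of the two sides at ωB97M-V/def2-TZVP//B3LYP-D3(BJ)/def2-SVP in the gas phase. The remaining aldehyde gives a reaction energy for the pentafluorophenyl member of -29.3 kcal/mol in electronic energy between the separate, relaxed molecules of the two sides at ωB97M-V/def2-TZVP//B3LYP-D3(BJ)/def2-SVP in the gas phase.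

Does the saddle point itself shift? The direct measure is the pair of forming bonds, C6-C7 and C9-O4, which carry these labels in every member. How long are they there? The optimised structures have C6-C7 at 2.03 Å and C9-O4 at 2.04 Å at the transition state of the fluoro member and C6-C7 at 2.01 Å and C9-O4 at 2.04 Å at the transition state of the 3-fluorophenyl member. The remaining pair has C6-C7 at 2.00 Å and C9-O4 at 2.05 Å at the transition state of the 4-bromophenyl member and C6-C7 at 2.03 Å and C9-O4 at 2.03 Å at the transition state of the pentafluorophenyl member.

Distances need a companion measure, and it needs a definition: by bond order is meant the Wiberg bond order in the IAO basis, at B3LYP-D3(BJ)/def2-SVP. How far, in those terms, have the new bonds come at the saddle point? The two forming bonds have made 41% of their change in bond order on average at the transition state of the fluoro member, and the two forming bonds have made 43% of their change in bond order on average at the transition state of the 3-fluorophenyl member. The two forming bonds have made 43% of their change in bond order on average at the transition state of the 4-bromophenyl member, and the two forming bonds have made 43% of their change in bond order on average at the transition state of the pentafluorophenyl member. Where does that place the structure on the path? The transition state is central in all four members.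

What do the two bonds show when each is taken alone? C6-C7 stands at 47% of its change in bond order at the transition state of the fluoro member, and C9-O4 stands at 35% of its change in bond order. C6-C7 stands at 50% of its change in bond order at the transition state of the 3-fluorophenyl member, and C9-O4 stands at 35% of its change in bond order. C6-C7 stands at 51% of its change in bond order at the transition state of the 4-bromophenyl member, and C9-O4 stands at 35% of its change in bond order. C6-C7 stands at 49% of its change in bond order at the transition state of the pentafluorophenyl member, and C9-O4 stands at 36% of its change in bond order.

How evenly do the two bonds change? One number per member answers this. The calculation assigns a synchronicity of 0.86 at the transition state of the fluoro member and a synchronicity of 0.82 at the transition state of the 3-fluorophenyl member. The two remaining aldehydes carry a synchronicity of 0.82 at the transition state of the 4-bromophenyl member and a synchronicity of 0.84 at the transition state of the pentafluorophenyl member.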